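How high is the barrier when an aryl group moves from boron onto palladium? Here is the step: `[Pd+:4]([c:1]1ncc(cn1)C1=CC(=O)c2ccccc2C1=O)(<-[OH:5][B-:3]([c:6]1ccc(cc1)F)(O)O)<-[P:2](C1CCCCC1)(C1CCCCC1)C1CCCCC1>>[Pd:4](<-[OH:5][B:3](O)O)([c:1]1ncc(cn1)C1=CC(=O)c2c(C1=O)cccc2)([c:6]1ccc(F)cc1)<-[P:2](C1CCCCC1)(C1CCCCC1)C1CCCCC1`. In kind, the step is a transmetalation from boron to palladium. Pd4 carries a pyrimidine ring through C1, and that ring bears a naphthoquinone on its far side. The phosphine is tricyclohexylphosphine, bound through P2. Both energies and geometries rest on OrbMol v2, a neural network potential. B3 holds C6 of a para-fluorophenyl ring, a pair of hydroxyl groups and O5, and O5 gives its electrons to Pd4. C6 already touches Pd4 at the start, though the drawing shows no bond between the two. The bond Pd4-C6 is completed, and C6-B3 is lost. This is one step of the cycle, from a complex treated as formed.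

The forecaster read the start as an ion pair inside one molecule, a cationic palladium centre held to an anionic boronate through O5, and took the early contact of C6 with Pd4 as geometric reorganisation already paid for. The ring through Pd4, O5, B3 and C6 only had to shift, it reasoned, with C6 sliding from boron to palladium. The electron-poor pyrimidine ring carrying the quinone made palladium hungrier for electrons, and the boronate was already electron-rich, with the fluorine hardly slowing the aryl group. Against that, C6 had to enter opposite the strongly donating phosphine, which weakened the new bond, while the cyclohexyl groups crowded the site, and the forecaster settled on a low but real barrier. At the saddle point it pictured C6 bridging both centres, with the forming bond well advanced and the breaking bond only partly stretched. Afterwards it expected the charge separation to collapse into a neutral diaryl palladium complex holding boric acid loosely through O5, and it judged the strong new bond to the aryl carbon enough to make the step clearly downhill in the gas phase.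

Energies first. Numbers mean gas-phase electronic energy, measured from the starting form. The path climbs to a saddle point 11.7 kcal/mol above the start. The path started from one initial conformer. The guess of 9.0 kcal/mol for the barrier lay 2.7 kcal/mol too low. The second minimum sits 1.7 kcal/mol below the first, which leaves a barrier of 13.4 kcal/mol for the way back. The forecast of -17.0 kcal/mol for end minus start ended up 15.3 kcal/mol too low. The potential was fitted to ωB97M-V in def2-TZVPD. For the geometry, follow the bonds around C6. Pd4-C6 runs from 2.33 Å through 2.15 Å in the transition structure to 2.04 Å. On the forming bond at the saddle point the forecaster gave 2.20 Å, which is 0.05 Å too long. Before the step C6-B3 is 1.65 Å, at the transition state 2.01 Å, and the guess for the breaking bond at the saddle point, 1.85 Å, lay 0.16 Å too short. Before the step B3-O5 is 1.55 Å, at the saddle point 1.47 Å, after the step 1.40 Å. The sum of the three oxygen-boron-oxygen angles at B3 reads 342° at the saddle point, against 329° before the step and 360° after the step. Pd4-O5 is 2.14 Å before the step and 2.17 Å at the transition state. Pd4-P2 is 2.28 Å before the step, 2.33 Å in the transition state and 2.40 Å after the step. Pd4-C1 stays at 1.95 Å throughout. Around Pd4, C6 faces P2 and O5 faces C1 in the transition state.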